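How high is the barrier of `C[Si](C)(C)Cc1cnc[c:6]([N:1]=[N+:3]=[N-:2])[n:4]1>>C[Si](C)(C)Cc1cnc[c:6]2[n:1][n:3][n:2][n:4]12`, and what should I allow for on a next step of its kind?

As drawn, from left to right, this step is an azide-tetrazole ring closure. One bond has to be made, N4-N2, and the drawing shows no bond that has to break. The reactant is built on a six-membered ring of four carbons and two nitrogens, and N4 is one of those nitrogens. The second ring nitrogen stands across the ring from N4. C6, a neighbour of N4, carries the azide chain, which runs N1, N3, N2: N1 is bonded to C6, N3 in the middle bears the formal plus charge, and N2 at the end bears the formal minus charge. The other ring carbon beside N4 carries a trimethylsilylmethyl group, a methylene joined to a silicon with three methyl groups. In the product, N4-N2 closes a five-membered ring of C6, N1, N3, N2 and N4, which shares C6 and N4 with the six-membered ring. N4 now bears N2 as its third neighbour, and the formal charges are gone.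

On geometries from B3LYP-D3(BJ)/def2-SVP throughout: electronic energies in the gas phase, with barriers from the reactant at its lowest located minimum. At M06-2X/def2-TZVP this step's barrier is 23.0 kcal/mol, at ωB97M-V/def2-TZVP 19.8 kcal/mol: a move by -3.2 kcal/mol. The median move among 430 steps of its class computed alike is -3.4 kcal/mol; between -3.6 kcal/mol and -2.9 kcal/mol fall eight of ten moves: this step lies inside that span. On a next step computed alike the M06-2X/def2-TZVP barrier and the class's median together estimate the barrier that ωB97M-V/def2-TZVP would give, allowance 0.5 kcal/mol: of the steps counted, eight of ten or more bear that out. Taken as it is, this step's barrier at M06-2X/def2-TZVP misses the one at ωB97M-V/def2-TZVP by 3.2 kcal/mol; the median puts the sum at 19.6 kcal/mol, a distance of 0.2 kcal/mol: within the allowance. The 430 steps counted do not include this step.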